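Start with what hangs on the reacting atoms. In the nitrile ylide `C[C:5]#[N+:7][CH2-:3]`, C5 carries a methyl group and a triple bond to N7, which bears the formal plus charge; N7 is bonded to C3, a methylene end with the formal minus charge. In the alkene `COC(OC)[C:1](C)=[CH2:9]`, C1 carries a methyl group and a dimethoxymethyl group, and C9 is the methylene end of the double bond. The product is `COC(OC)[C@@:1]1(C)[CH2:3][N:7]=[C:5](C)[CH2:9]1`. As drawn, from left to right, this step is a 1,3-dipolar cycloaddition of a nitrile ylide to an alkene. Two bonds form: C5-C9 joins the methyl-bearing carbon of the ylide to the methylene end of the alkene, and C3-C1 joins the ylide's methylene end to the substituted alkene carbon. C9-C1 drops to a single bond. The new ring has five members, C1, C3, N7, C5 and C9, with N7 double-bonded to C5 in place of the triple bond, and neither formal charge remains. Note for later: C1 is a stereocentre in the product, drawn as one configuration. One level serves throughout, B3LYP-D3(BJ)/def2-SVP, and the energies are electronic; no structure was relaxed in a solvent model: each such model acts on the gas-phase geometries as they are; each barrier stands above the separated molecules. For this step a barrier of 3.4 kcal/mol in the gas phase stands beside one of 5.0 kcal/mol in a conductor-like polarizable continuum model of acetonitrile; the shift with the change of medium is +1.6 kcal/mol. In the class as counted, 166 steps, the barrier shifts by a median of +1.8 kcal/mol, in eight of ten steps by +0.8 kcal/mol to +2.7 kcal/mol; this step belongs to those counted and lies within that span. Turning to a further step of this class, the barrier in the gas phase plus 1.8 kcal/mol serves as the estimate of the one in the conductor-like model of acetonitrile, in most cases within 1.0 kcal/mol (so far does the span reach from its median); the margin is on the shift alone, not on how true the continuum model is; at 1.0 kcal/mol the margin is over half of the median's 1.8 kcal/mol: the rule says which way the barrier shifts rather than how far. With this step's own numbers the rule reads 3.4 kcal/mol plus 1.8 kcal/mol, or 5.2 kcal/mol, and the calculation in the conductor-like model of acetonitrile has 5.0 kcal/mol, a distance of 0.2 kcal/mol, inside the margin; had nothing been added, 1.6 kcal/mol would lie between the two.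

How often such an estimate holds was counted on some computed cases of the class; for further cases it may hold less often.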